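The phenylsulfonyl member: `O=S(=O)(c1ccccc1)[CH:5]=[N+:3]=[N-:4].N#CC[C:9]#[CH:6]>>N#CC[C:9]1=[CH:6][C@@H:5](S(=O)(=O)c2ccccc2)[N:3]=[N:4]1`

The phenyl member: `c1ccc([CH:5]=[N+:3]=[N-:4])cc1.N#CC[C:9]#[CH:6]>>N#CC[C:9]1=[CH:6][C@H:5](c2ccccc2)[N:3]=[N:4]1`

The two reactions shown share their class: either one, taken from left to right as drawn, is a 1,3-dipolar cycloaddition of a diazo compound to an alkyne.

One change separates the two: the group on C5 is phenylsulfonyl in the phenylsulfonyl member and phenyl in the phenyl member. Left-hand side, each member: a diazo compound and the same alkyne. The diazo compound has a chain of C5, N3 and N4, with a formal plus on N3 and a formal minus on N4; C5 carries one hydrogen and the group. The alkyne has a hydrogen on C6, and C9 carries a methylene with a cyano group. Right-hand side, each member: one product molecule with a ring of five atoms, C5, C6, C9, N4 and N3 in that order round the ring. Two bonds form, the same two in each member: C5-C6 and N4-C9. Nothing is cut apart, but two bonds are drawn differently. C5-N3 drops to a single bond. C6-C9, triple on the left, is a double bond on the right. The formal charges on N3 and N4 are gone. The changed group sits directly on C5, an atom whose bonds change, on both sides of the arrow. In the phenylsulfonyl member sulfur is the atom bonded to C5; in the phenyl member it is a ring carbon of the phenyl group. On the right, the ring neighbours of C5 are C6 and N3.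

Right-hand side less left-hand side, taken between the separate, relaxed molecules of the two sides: that is either member's reaction energy; reaction energies are ranked with their signs, the more negative being the lower, and not ranked at 1.0 kcal/mol or less apart; neither the kind of energy nor the medium changes: each number is an electronic reaction energy in the gas phase; structures are not part of the comparison: reactants and products are those optimised at B3LYP-D3(BJ)/def2-SVP for both levels.

At B3LYP/def2-SVP the reaction energy of the phenylsulfonyl member is -49.8 kcal/mol and that of the phenyl member -45.9 kcal/mol: a difference of 3.9 kcal/mol, and the phenylsulfonyl member lies lower.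

For the reaction energy at B3LYP-D3(BJ)/def2-SVP the calculation returns -60.4 kcal/mol for the phenylsulfonyl member and -52.3 kcal/mol for the phenyl member: a difference of 8.1 kcal/mol, and the phenylsulfonyl member lies lower.

Run the phenyl member's reaction forwards and the phenylsulfonyl member's backwards, on paper: the energy of that exchange is the phenyl member's reaction energy less the phenylsulfonyl member's.

The shifts from B3LYP/def2-SVP to B3LYP-D3(BJ)/def2-SVP are -10.6 kcal/mol (the phenylsulfonyl member) and -6.4 kcal/mol (the phenyl member): the difference goes from +3.9 kcal/mol to +8.1 kcal/mol, a change of 4.2 kcal/mol.

The count for this class covers 329 pairs built from 315 reactions: signs aside, the median is 6.8 kcal/mol for a reaction energy's shift and 0.7 kcal/mol for a difference's change, and 1.7 kcal/mol bounds the change in eight pairs out of ten; of 241 pairs with a lower member at B3LYP/def2-SVP, that member is still the lower at B3LYP-D3(BJ)/def2-SVP in 218, the other one in 5, and the call is too close in 18; this pair was itself counted.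

Given a further pair from this class, the difference at B3LYP-D3(BJ)/def2-SVP can be put equal to the one at B3LYP/def2-SVP, a rule that is off by 1.7 kcal/mol or less eight times out of ten; of the 241 ranked pairs the ranking survives in 218; one reaction energy alone shifts by 6.8 kcal/mol in the median, at least double the 0.7 kcal/mol of a difference; agreement between the two settings is counted; the accuracy of either level is a separate matter.

Held against that rule, this pair's difference changes by 4.2 kcal/mol, outside the rule's 1.7 kcal/mol; the ranking is the same both times: the phenylsulfonyl member lies lower at B3LYP/def2-SVP and at B3LYP-D3(BJ)/def2-SVP.

How often such an estimate holds was counted on some computed cases of the class; for further cases it may hold less often.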